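`Fc1c(F)c(F)c(C[C:9]#[CH:6])c(F)c1F.C[S:2][OH:8]`

Let us start at the board with the two molecules as drawn. On the left stands a terminal alkyne: C6 carries its own hydrogen, and C9, joined to C6 by the triple bond, carries a methylene group, which leads on to a benzene ring with five fluorines on it. Beside it stands the partner, with a methyl group on S2, O8 also on S2, and H8 on O8. We write the step out with its labels: `Fc1c(F)c(F)c(C[C:9]#[CH:6])c(F)c1F.C[S:2][OH:8]>>C[S@:2](/[CH:6]=[CH:9]/Cc1c(F)c(F)c(F)c(F)c1F)=[O:8]`.

Reading across the arrow, we see S2 on C6 and the former H8 on C9, and C6 and C9 now share a double bond, as do S2 and O8. So C6-S2 forms, C9-H8 forms and O8-H8 breaks. Sulfur ends up carrying the methyl group, O8 and C6.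

The step drawn here, read from left to right, is a syn addition of a sulfenic acid to an alkyne over five centres, giving the vinyl sulfoxide.

We have three questions about this step. How high is its saddle point above the separated molecules? How far does that number differ when we change the level and leave the structures alone? And what energy lies between the two sides of the arrow? The saddle point and the minima on both sides come from an optimisation at B3LYP-D3(BJ)/def2-SVP, and every other level is a single point on those geometries. The level here is B3LYP-D3(BJ)/def2-SVP in the gas phase and the kind of energy electronic energy, save where another is named; a barrier is measured from the separated molecules.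

Three other levels stand on the board, and we take the shifts before the barriers, one level at a time. With B3LYP-D3(BJ)/def2-SVP as the reference, B3LYP/6-31G(d)//B3LYP-D3(BJ)/def2-SVP gives a barrier, counted from the separated molecules, that is 6.7 kcal/mol higher, in electronic energy in the gas phase. We turn to the second single point on the same structures. With B3LYP-D3(BJ)/def2-SVP as the reference, M06-2X/def2-TZVP//B3LYP-D3(BJ)/def2-SVP gives a barrier, counted from the separated molecules, that is 7.2 kcal/mol higher, in electronic energy in the gas phase. The third single point remains. With B3LYP-D3(BJ)/def2-SVP as the reference, ωB97X-D/6-311+G(d,p)//B3LYP-D3(BJ)/def2-SVP gives a barrier, counted from the separated molecules, that is 9.1 kcal/mol higher, in electronic energy in the gas phase.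

How high, then, is the saddle point at each of these levels? Keeping the structures of the saddle point and of the minima on both sides as B3LYP-D3(BJ)/def2-SVP gave them, the barrier in electronic energy above the separated molecules in the gas phase is 8.2 kcal/mol at B3LYP-D3(BJ)/def2-SVP, 14.9 kcal/mol at B3LYP/6-31G(d), 15.4 kcal/mol at M06-2X/def2-TZVP and 17.3 kcal/mol at ωB97X-D/6-311+G(d,p).

Now we leave the saddle point and look at the two ends of the step, with `C[S@@](=O)/C=C/Cc1c(F)c(F)c(F)c(F)c1F` on the right of the arrow. The calculation finds a -27.1 kcal/mol reaction energy at B3LYP-D3(BJ)/def2-SVP in the gas phase, in electronic energy, between the separate, relaxed molecules of the two sides. The first single point carries a -26.5 kcal/mol reaction energy at B3LYP/6-31G(d)//B3LYP-D3(BJ)/def2-SVP in the gas phase, in electronic energy, between the separate, relaxed molecules of the two sides. Next on the board comes a -29.1 kcal/mol reaction energy at M06-2X/def2-TZVP//B3LYP-D3(BJ)/def2-SVP in the gas phase, in electronic energy, between the separate, relaxed molecules of the two sides. The last entry is a -24.8 kcal/mol reaction energy at ωB97X-D/6-311+G(d,p)//B3LYP-D3(BJ)/def2-SVP in the gas phase, in electronic energy, between the separate, relaxed molecules of the two sides.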